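`C=C(C)[C:5](=O)[CH2:8][CH2:2]O`

Which bonds have to be made and broken among C5, C2, C8 and H2? Take the reaction as drawn: `C=C(C)[C:5](=O)[CH2:8][CH2:2]O>>O[CH:2]=[CH2:8].C=C(C)[CH:5]=O`. A carbon-hydrogen bond forms, a carbon-carbon bond breaks, a carbon-hydrogen bond breaks and a carbon-carbon single bond becomes a double bond: this pattern the step shares with the other members of its class, steps that start from one molecule, all from two public data sets, all recomputed at one level. The sorting looks at the changing bonds and at which of them share an atom, at nothing beyond in the molecule; the members hold up to 10 non-hydrogen atoms.

Now look at your starting molecule. What is it? It is an open chain, a ketone whose chain ends in an alcohol. C5 is the carbonyl carbon, and besides its oxygen it carries an isopropenyl group. C8 is a methylene carbon that joins C5 to C2. C2 bears the hydroxyl group, one plain hydrogen and H2.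

Where does H2 stand in the change? You find it on C2 in the reactant and on C5 in the product: the C2-H2 bond breaks and the C5-H2 bond forms. The C8-C5 bond breaks as well, and C2-C8 rises to a double bond. At the saddle point, C2, C8, C5 and H2 form a ring of four atoms. And what do you get from the one molecule? You get two. One is an enol, with the hydroxyl group and one hydrogen on C2 and a methylene end at C8. The other is an aldehyde, in which C5 bears the former H2 beside its oxygen and the isopropenyl group.

In this class one molecule passes through the saddle point; level, geometries and harmonic frequencies: B3LYP-D3(BJ)/def2-SVP, gas phase; both barriers count from the minimum at the reactant end of the path. Vibrations keep half a quantum each even at absolute zero: the zero-point energy; its change on the way to the saddle point goes into the barrier. -3.6 kcal/mol: that is the correction of this step, whose barrier is 71.7 kcal/mol in electronic energy and 68.1 kcal/mol with zero-point energy. Counted over 270 of the class's steps, the correction has a median of -3.7 kcal/mol; the middle four fifths reach from -5.7 kcal/mol to -2.9 kcal/mol; the step told here lies inside that range. Taking 3.7 kcal/mol off the electronic barrier of each of these steps gave the one with zero-point energy to within 2.0 kcal/mol in at least four cases in five: the margin to keep. On this step the rule predicts 68.0 kcal/mol, the calculation finds 68.1 kcal/mol, 0.1 kcal/mol away, inside the margin.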